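Question: for the fragmentation `C=[CH:2][C@H:1](O)[C@H:9](C)[NH:4]C>>C/[CH:9]=[CH:1]\O.C=[CH:2][NH:4]C`, what did a forecast made from the structures alone say about the transition state and the barrier, and what does the calculation give?

The forecaster could see the reactant `C=[CH:2][C@H:1](O)[C@H:9](C)[NH:4]C` and the two products `C/[CH:9]=[CH:1]\O` and `C=[CH:2][NH:4]C`, together with the bonds that change. It could see no energy, no length and no bond order from the calculation. The drawn structures show this. In the reactant C1 carries the hydroxyl group and is bonded to C2 of the vinyl group and to C9. C9 carries a methyl group and the methylamino nitrogen N4. Between the reactant and the products C1-C2 breaks, C9-N4 breaks, and N4-C2 forms. C1-C9 rises to a double bond. The four labelled atoms make up a ring of four at the saddle point.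

The forecaster reasoned that an exchange of sigma bonds among four centres should be electronically unfavourable for a thermal closed-shell process. It expected the substituents to give limited help. The forecaster thought that the hydroxyl group would stabilise the developing double bond. It reasoned that the lone pair on nitrogen could begin to interact with the vinyl carbon while the old carbon-nitrogen bond was not gone. The forecaster argued that the terminal vinyl carbon would contribute nothing of note, since its double bond should persist throughout. From these points it guessed a very high barrier. The forecaster pictured the exchange as roughly synchronous, so both breaking bonds should be stretched to like extents. The forecaster judged that bond making and bond breaking would be comparably advanced, so it expected a central transition state.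

Now the geometry of the saddle point. The calculation gives lengths of 1.51 Å for N4-C2 and 1.80 Å for C1-C2 and 2.00 Å for C9-N4 at the transition state. To read the bonds beyond their lengths a convention is needed: by bond order is meant the Wiberg bond order in the IAO basis, by charge the IAO charge, at B3LYP-D3(BJ)/def2-SVP on the data set's geometries. The calculation gives N4-C2 with a bond order of 0.92 at the transition state and C1-C9 with a bond order of 1.16. For the two breaking bonds, the bond order of C1-C2 at the transition state, 0.63, is larger than that of C9-N4, 0.43. On how far each has come: N4-C2 stands at 79% of its change in bond order at the transition state, and C9-N4 stands at 57% of its change in bond order. For the carbon-carbon bond, C1-C2 stands at 38% of its change in bond order. The exchange is thus less synchronous than the forecaster guessed, with bond making further advanced than bond breaking and C9-N4 further broken than C1-C2. Over the set, the three forming and breaking bonds have made 58% of their change in bond order on average. The charges in the ring come next: the calculation gives N4 with a charge of -0.25 e and C2 with a charge of -0.02 e.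

Then the energies, and a word on their convention: what follows is electronic energy at B3LYP-D3/TZVP in the gas phase wherever nothing else is named, with each barrier counted from the reactant as the data set optimised it on its own. The saddle point and the energies, at B3LYP-D3/TZVP, come from the RGD1 data set, which assigned the saddle point to this reaction with a trained classifier and reports no path followed from it at a DFT level; ours, on the data set's geometries, are the bond orders and charges, at B3LYP-D3(BJ)/def2-SVP. For the climb the calculation gives a barrier of 70.7 kcal/mol in electronic energy at B3LYP-D3/TZVP in the gas phase (above the reactant as the data set optimised it on its own). Between the two sides it gives a reaction energy in electronic energy at B3LYP-D3/TZVP in the gas phase (between the molecules of the two sides, each as the data set optimised it on its own) that comes to 13.3 kcal/mol. For the way back it gives a reverse barrier of 57.4 kcal/mol in electronic energy at B3LYP-D3/TZVP in the gas phase (above the separate products, each as the data set optimised it on its own).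

The verdicts come item by item. On the carbon-carbon bond: the blind forecast of 2.10 Å for C1-C2 at the transition state is 0.30 Å longer than the calculated value. On the carbon-nitrogen bond: the forecast of 2.00 Å for C9-N4 is exactly the calculated value and counts as a hit. On the position of the saddle point: the blind forecast that the transition state would be central holds: the transition state is central. On the barrier: the blind forecast of 68.0 kcal/mol for the barrier in electronic energy at B3LYP-D3/TZVP in the gas phase (above the reactant as the data set optimised it on its own) lies 2.7 kcal/mol under the calculated value.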